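One bond has to be made and one broken in `CC[C:7](=[O:3])/[C:1](OC(C)=O)=[C:4](/C)[O:5][SiH3:6]>>CC/[C:7]([O:3][SiH3:6])=[C:1](\OC(C)=O)[C:4](C)=[O:5]`: O3-Si6 forms and O5-Si6 breaks. The step drawn here, read from left to right, is a 1,5-shift of a silyl group between the two oxygens of a silyl enol ether of a 1,3-dicarbonyl compound.

The reacting atoms make up an open chain, O3, C7, C1, C4 and O5, with Si6 attached at the O5 end. At one end of this chain stands a ketone: O3 is double-bonded to C7, and C7 also bears an ethyl group and a single bond to C1. The centre of the chain is a carbon-carbon double bond between C1 and C4. C1 carries an acetoxy group, attached through its ester oxygen, and the carbonyl of that group lies outside the chain. C4 carries a methyl group and O5. O5 is singly bonded to both C4 and Si6, and Si6 bears three hydrogens and no other heavy atom. The reactant is neutral, with no formal charge on any atom.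

The silicon bonds are matched by four changes along the chain, all in the same step. O3-C7 drops to a single bond. C7-C1 rises to a double bond. C1-C4 drops to a single bond. C4-O5 rises to a double bond. The ethyl, methyl and acetoxy groups keep their attachments to C7, C4 and C1, and none of their own bonds changes.

The product, `CC/[C:7]([O:3][SiH3:6])=[C:1](\OC(C)=O)[C:4](C)=[O:5]`, is an isomer of the reactant. New in it are the O3-Si6 bond, which makes O3 the silyl ether oxygen on C7, the double bond between C7 and C1, and a ketone at C4, where O5 is now the carbonyl oxygen beside the methyl group.

In this class one molecule passes through the saddle point; level, geometries and harmonic frequencies: B3LYP-D3(BJ)/def2-SVP; an ideal gas, 298.15 K, 1 atm; barriers count from the reactant at its lowest located minimum. The Gibbs free energy of activation is the electronic barrier plus the changes in zero-point energy and thermal enthalpy, plus the entropy term, which is minus the temperature times the change in entropy. 5.3 kcal/mol in electronic energy, 5.9 kcal/mol in free energy: a correction of +0.6 kcal/mol. One molecule keeps its translation and nearly all its rotation: the entropy term alone comes to +1.0 kcal/mol. 106 reactions counted for the class: a median correction of +1.2 kcal/mol, four in five between +0.4 kcal/mol and +2.2 kcal/mol; here it lies inside that range. For a further reaction of the class: its electronic barrier plus 1.2 kcal/mol, margin 1.0 kcal/mol: enough in at least four of five counted reactions. Here: 5.3 kcal/mol plus 1.2 kcal/mol makes 6.5 kcal/mol, against 5.9 kcal/mol computed: 0.6 kcal/mol apart, inside the margin.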